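`CC(C)C[C:3]1=[CH:8][CH:2]=[CH:5][S:4][C:7]1(C)C`

A: Start with the ring as drawn. It has six atoms: S4, C5, C2, C8, C3 and C7. Two methyl groups sit on C7, the saturated carbon bound to S4. The isobutyl group sits on C3, right next to C7. C5, the other neighbour of S4, carries one hydrogen and no other group. The reaction is `CC(C)C[C:3]1=[CH:8][CH:2]=[CH:5][S:4][C:7]1(C)C>>CC(C)C[C:3](/[CH:8]=[CH:2]\[CH:5]=[S:4])=[C:7](C)C`.

B: Which bonds have to change between those two drawings?

A: S4-C7 breaks. S4-C5 rises to a double bond, and so do C7-C3 and C8-C2. C3-C8 drops to a single bond, and C2-C5 does too.

B: How would you name that step?

A: As drawn, from left to right, this step is a six-electron ring opening of a 2H-thiopyran, in which the bond from sulfur to the saturated ring carbon breaks, to an open-chain thiocarbonyl compound with a cis middle double bond.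

B: What would one expect from the groups alone?

A: The forecaster reasoned that the new thiocarbonyl end would be a weak and poorly stabilised bond. It thought that the tetrasubstituted alkene at C3 and C7 would give part of that energy back. The ring should stay the more stable form, and the opening should run clearly uphill.

B: And the climb to the saddle point?

A: The two methyl groups on C7 should make it a little lower, while the uphill energy should keep it high.

B: Then let us have the calculation.

A: The setting, unless another is named: electronic energy, ωB97M-V/def2-TZVP//B3LYP-D3(BJ)/def2-SVP, the gas phase, with a barrier measured from the reactant at its lowest located minimum. The calculation finds a barrier of 31.5 kcal/mol at ωB97M-V/def2-TZVP//B3LYP-D3(BJ)/def2-SVP in the gas phase, in electronic energy, above the reactant at its lowest located minimum. On the height of this climb, the blind forecast of 28.0 kcal/mol for the barrier in electronic energy above the reactant at its lowest located minimum at ωB97M-V/def2-TZVP//B3LYP-D3(BJ)/def2-SVP in the gas phase lies 3.5 kcal/mol under the calculated value.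

B: Now go beyond the bare electronic energy. What is the first term to add?

A: Zero-point energy is the energy of vibration that remains in a molecule at absolute zero. Adding it brings a barrier of 30.0 kcal/mol at ωB97M-V/def2-TZVP//B3LYP-D3(BJ)/def2-SVP in the gas phase, in electronic energy with zero-point energy, above the reactant at its lowest located minimum.

B: Enthalpy next?

A: Enthalpy yields a barrier of 30.2 kcal/mol at ωB97M-V/def2-TZVP//B3LYP-D3(BJ)/def2-SVP in the gas phase, in enthalpy, above the reactant at its lowest located minimum.

B: And free energy, with its several treatments?

A: The harmonic treatment yields a barrier of 29.7 kcal/mol at ωB97M-V/def2-TZVP//B3LYP-D3(BJ)/def2-SVP in the gas phase, in free energy (harmonic, 1 atm), above the reactant at its lowest located minimum. Grimme's handling of the low modes brings a barrier of 29.8 kcal/mol at ωB97M-V/def2-TZVP//B3LYP-D3(BJ)/def2-SVP in the gas phase, in free energy (low modes after Grimme, 1 atm), above the reactant at its lowest located minimum.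

B: What about the standard state?

A: The harmonic value becomes a barrier of 29.7 kcal/mol at ωB97M-V/def2-TZVP//B3LYP-D3(BJ)/def2-SVP in the gas phase, in free energy (harmonic, 1 M), above the reactant at its lowest located minimum. The Grimme value becomes a barrier of 29.8 kcal/mol at ωB97M-V/def2-TZVP//B3LYP-D3(BJ)/def2-SVP in the gas phase, in free energy (low modes after Grimme, 1 M), above the reactant at its lowest located minimum.

B: Each of those starts from the lowest minimum of the reactant. What about the minimum at the reactant end of the path?

A: That starting point has a barrier of 29.8 kcal/mol at ωB97M-V/def2-TZVP//B3LYP-D3(BJ)/def2-SVP in the gas phase, in electronic energy, above the minimum at the reactant end of the path.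

B: Where does the step lead?

A: The opening costs a 23.0 kcal/mol reaction energy at ωB97M-V/def2-TZVP//B3LYP-D3(BJ)/def2-SVP in the gas phase, in electronic energy, between the minima at the two ends of the path. A second figure is a 16.8 kcal/mol reaction energy at B3LYP-D3(BJ)/def2-SVP in the gas phase, in electronic energy, between the minima at the two ends of the path. A third figure is a 20.6 kcal/mol reaction energy at ωB97M-V/def2-TZVP//B3LYP-D3(BJ)/def2-SVP in the gas phase, in electronic energy, between the reactant and the product, each at its lowest located minimum. The blind forecast of 14.0 kcal/mol for the reaction energy in electronic energy between the reactant and the product, each at its lowest located minimum at ωB97M-V/def2-TZVP//B3LYP-D3(BJ)/def2-SVP in the gas phase lies 6.6 kcal/mol under the calculated value.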